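`c1(cc(ccc1F)F)C1C[C@]([N:2]([N:3]=1)[C:7]([N:6]([CH3:1])[CH3:4])=[O:5])(c1ccccc1)CCCN`

The rings first: a pyrazoline ring sits at the centre, and each of the two benzene rings hangs from it by a single bond. A phenyl ring sits on the quaternary ring carbon, which also carries an aminopropyl chain and is bonded to N2. A difluorophenyl ring sits on the ring carbon that is double-bonded to N3. Here is the whole thing: `c1(cc(ccc1F)F)C1C[C@]([N:2]([N:3]=1)[C:7]([N:6]([CH3:1])[CH3:4])=[O:5])(c1ccccc1)CCCN`. N2 carries the carbonyl carbon C7, and C7 holds O5 and N6, with the methyl carbons C1 and C4 on N6. What happens here is a rotation around the carbon-nitrogen bond in a urea. Turning C7-N6 carries those methyls past O5 on one side and past N2 on the other, and N2 leads straight to the quaternary carbon with its phenyl ring and chain.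

The drawing leaves some things open. Which methyl faces O5 at each end? Does N6 keep its shape during the turn? Does C7-N2 stay still? What does the turn cost? The origin of both geometries and energies is a neural network potential, OrbMol v2.

Begin with the methyls. At the start C1 stands on the side of O5, and at the end C4 does. The dihedral angle O5-C7-N6-C1 runs from about 10° at the start to 60° in the transition structure and to about 140° at the end. The torsion O5-C7-N6-C4 goes from about -150° through -63° in the transition state to about -10°. At the saddle point C1 and C4 straddle the carbonyl plane and lean toward O5.

Now the turning nitrogen. The sum of the three bond angles at N6 goes from 356° at the start to about 330° in the transition structure and to 354° at the end.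

Next, the bonds at C7. C7-N6 runs from 1.36 Å at the start to 1.43 Å at the saddle and to 1.37 Å at the end. C7-N2 stands at 1.37 Å at the saddle point, against 1.39 Å at the start and 1.39 Å at the end. C7-O5 is 1.21 Å at the transition state, against 1.22 Å at the start and 1.22 Å at the end.

The neighbouring bond joins in. A turn about C7-N2 comes with the motion. At the saddle point the tilt about C7-N2, counted from flat, comes to about 5°; it is about 30° at the start and about 15° at the end. OrbMol v2 imitates ωB97M-V with def2-TZVPD.

Energies last. Energies are gas-phase electronic energy, counted from the first minimum. The path passes over a saddle point 9.1 kcal/mol above the start. The path was followed from one initial conformer. End minus start is 0.7 kcal/mol, too little to call one the lower. Just one of the two ways over the top was followed.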